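`[Cl:1][C:3][Cl:2].CC(C)(C1OCCO1)[C:5]#[CH:9]>>CC(C)(C1OCCO1)[C:5]1=[CH:9][C:3]1([Cl:1])[Cl:2]`

`[Cl:1][C:3][Cl:2].CC(C)(c1ccc(Br)cc1)[C:5]#[CH:9]>>CC(C)(c1ccc(Br)cc1)[C:5]1=[CH:9][C:3]1([Cl:1])[Cl:2]`

Taken from left to right as drawn, the one reaction is an addition of a singlet carbene to an alkyne (a cyclopropene forms) and so is the other.

One group is swapped between the two structures, and nothing else: the 1,3-dioxolan-2-yl member carries a five-membered ring of three carbons and two oxygens, joined through the carbon that stands between the two oxygens, and the 4-bromophenyl member carries a benzene ring with bromine on the carbon opposite the point of attachment. On the left-hand side of each reaction stand two molecules. One is the carbene, with C3 bonded to Cl1 and Cl2. The other is a terminal alkyne with the triple bond C5-C9; C9 bears hydrogen, and C5 bears a carbon with two methyl groups. On the right-hand side stands one molecule, a cyclopropene. Its ring is made of C3, C5 and C9. In both members the right-hand side has two bonds that the left-hand side lacks: C3-C9 and C3-C5. No bond is gone, and C5-C9, triple on the left, is double on the right. The swapped group stands on the carbon with the two methyl groups, on both sides of each reaction. It sits on no atom whose bonds change: that one carbon stands between the group and C5.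

In the solvent model no structure is relaxed again: reactants and products stand as optimised in the gas phase; the four reaction energies are electronic energies, computed at B3LYP-D3(BJ)/def2-SVP; for both members the reaction energy is taken between the separate, relaxed molecules of the two sides, right-hand side less left-hand side; two reaction energies within 1.0 kcal/mol of each other are too close to call; otherwise the more negative one is named as the lower.

In the gas phase, -76.3 kcal/mol is computed as the reaction energy of the 1,3-dioxolan-2-yl member, -74.1 kcal/mol as that of the 4-bromophenyl member: the 1,3-dioxolan-2-yl member is lower in reaction energy by 2.2 kcal/mol.

In a conductor-like polarizable continuum model of acetonitrile the reaction energy of the 1,3-dioxolan-2-yl member is -75.2 kcal/mol and that of the 4-bromophenyl member -74.1 kcal/mol; the two differ by 1.1 kcal/mol, with the 1,3-dioxolan-2-yl member the lower.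

On paper, the 4-bromophenyl member's reaction forwards and the 1,3-dioxolan-2-yl member's backwards add up to an exchange, whose energy is the 4-bromophenyl member's reaction energy less the 1,3-dioxolan-2-yl member's.

On going from the gas phase to the conductor-like model of acetonitrile the reaction energy of the 1,3-dioxolan-2-yl member shifts by +1.1 kcal/mol, the one of the 4-bromophenyl member by 0.0 kcal/mol; the difference reads +2.2 kcal/mol in the gas phase and +1.1 kcal/mol in the conductor-like model of acetonitrile and so changes by 1.1 kcal/mol.

For this class the count runs over 177 pairs, which draw on 135 reactions: a pair's difference changes by a median of 0.3 kcal/mol, against 0.4 kcal/mol for a reaction energy alone, both as sizes; in eight pairs out of ten the change is 0.7 kcal/mol or less; 79 pairs can be ranked in the gas phase, and in the conductor-like model of acetonitrile the ranking is unchanged in 67, reversed in none and lost, as too close, in 12; this pair was itself counted.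

Given a further pair from this class, the difference in the gas phase is kept as the estimate in the conductor-like model of acetonitrile, with 0.7 kcal/mol either way covering eight cases out of ten; the lower member stays the lower in 67 of 79 pairs that can be ranked; single reaction energies are shifted more, but less than twice as much: 0.4 kcal/mol against 0.3 kcal/mol in the median; agreement between the two settings is counted; the accuracy of the continuum model is a separate matter.

In this pair the difference changes by 1.1 kcal/mol, outside the rule's 0.7 kcal/mol; in the gas phase as in the conductor-like model of acetonitrile, the lower reaction energy belongs to the 1,3-dioxolan-2-yl member.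

How often such an estimate holds was counted on some computed cases of the class; for further cases it may hold less often.

B3LYP-D3(BJ)/def2-SVP puts the gas-phase reaction energies too low: on the same geometries ωB97M-V/def2-TZVP gives -69.5 kcal/mol for the 1,3-dioxolan-2-yl member and -67.9 kcal/mol for the 4-bromophenyl member.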